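Let us stand at the board and read the reactant atom by atom: `[H]/N=[CH:6]/[N:7](C)[CH:3]=O`. C6 carries the hydrogen H6, a double bond to a nitrogen that bears a hydrogen of its own, and a single bond to N7. N7 carries a methyl group and the formyl carbon C3, and C3 holds the oxygen and its own hydrogen. So H6 sits on C6, and C3 sits one atom along, on N7.

Now we write the whole reaction as drawn: `[H]/N=[CH:6]/[N:7](C)[CH:3]=O>>C[N:7]=[C:6]=N.O=[CH2:3]`. On the right, N7 still has its methyl group, C6 stands between two double bonds to nitrogen, and C3 has gone off with its oxygen as a separate molecule. Let us list what that asks of the bonds. C3-H6 forms and C6-H6 breaks, so H6 moves from one carbon to the other. N7-C3 breaks as well. N7-C6 rises to a double bond. The oxygen on C3 is double bonded on both sides of the arrow, and the same goes for the bond from C6 to the other nitrogen. At the transition state, the reacting atoms C3, H6, C6 and N7 form a ring of four atoms.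

That leaves us with three open questions. Where along the path does the transition state lie? How high is it? And do the bonds at H6 change together, and where does N7-C3 stand against them?

Some bookkeeping is due before we walk the path. Unless something else is named, an energy here is an electronic energy at B3LYP-D3(BJ)/def2-SVP in the gas phase, and a barrier is counted from the minimum at the reactant end of the path. The bond orders are of Wiberg's kind, in the IAO basis.

The three bonds to watch are the two at H6 and the one joining N7 to C3, and at 1% of the stretch of the path in which the bonds change the electronic energy at B3LYP-D3(BJ)/def2-SVP in the gas phase is 23.7 kcal/mol above the minimum at the reactant end of the path, with C3-H6 at 2.16 Å (bond order 0.01), C6-H6 at 1.10 Å (0.91), N7-C3 at 1.43 Å (1.00).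

Next we look for the top of the climb within that stretch. The transition state lies at 57% of the stretch of the path in which the bonds change, and judged by how far the bond changes have come, the transition state is late. How high is that top? The calculation gives an 83.2 kcal/mol barrier in electronic energy above the minimum at the reactant end of the path at B3LYP-D3(BJ)/def2-SVP in the gas phase. Beside it stands an 87.5 kcal/mol barrier in electronic energy above the minimum at the reactant end of the path at ωB97M-V/def2-TZVP//B3LYP-D3(BJ)/def2-SVP in the gas phase.

Now let us return to the atoms and take the two bonds at H6. Do they move as a pair? Along the path the bonds change in one stage, and along the path C6-H6 and C3-H6 change together. And what of the bond joining N7 to C3, set against that pair? N7-C3 reaches half of its change at 61% of the stretch of the path in which the bonds change, beside the other two: C3-H6 reaches half of its change at 53% of that stretch, and C6-H6 reaches half of its change at 50% of that stretch. We can also stop at the saddle point itself and compare. At the transition state, C3-H6 is further along than N7-C3, and at the transition state, C6-H6 is further along than N7-C3.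

Beyond the transition state the same three bonds stay our concern, and at 76% of the stretch of the path in which the bonds change the electronic energy at B3LYP-D3(BJ)/def2-SVP in the gas phase is 68.5 kcal/mol above the minimum at the reactant end of the path, with C3-H6 at 1.14 Å (bond order 0.86), C6-H6 at 2.08 Å (0.02), N7-C3 at 1.80 Å (0.40). The point at 76% of that stretch is not the path's end: its energy stands 29.3 kcal/mol above the minimum at the product end of the path. The step carries a reaction energy of 39.2 kcal/mol in electronic energy between the minima at the two ends of the path at B3LYP-D3(BJ)/def2-SVP in the gas phase.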